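`C[CH:7]1[NH:9][C:5](O)(O)[CH2:2]1`

I start with the ring in which the bonds change: C5, C2, C7 and N9. In the reactant `C[CH:7]1[NH:9][C:5](O)(O)[CH2:2]1` these four atoms are joined in a cycle. C5 carries two hydroxyl groups. C7 carries a methyl group. N9 carries a hydrogen.

Now I read the products. One is `O[C:5](O)=[NH:9]`. The other is `C[CH:7]=[CH2:2]`. C5 and N9 stay joined in one fragment. C7 and C2 stay joined in the other. So the cycle is cut across.

I name the changes one by one. C5-C2 breaks. C7-N9 breaks. C7-C2 rises to a double bond. C5-N9 rises to a double bond. That is the whole step. At the saddle point the reacting atoms form a ring of four atoms.

Next I need energies, and a convention for them. I fix it now: the level is B3LYP-D3(BJ)/def2-SVP in the gas phase and the energies are given in electronic energy, unless something else is named; a barrier is counted from the minimum at the reactant end of the path.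

How high is the saddle point above the reactant minimum? How does the energy of the product side compare with that of the reactant side? And what do the other levels say when the structures are kept?

I take the barrier at once, for all three levels: keeping the structures of the saddle point and of the minima on both sides as B3LYP-D3(BJ)/def2-SVP gave them, the barrier in electronic energy above the minimum at the reactant end of the path in the gas phase is 63.2 kcal/mol at B3LYP-D3(BJ)/def2-SVP, 63.9 kcal/mol at B3LYP/def2-SVP and 66.8 kcal/mol at M06-2X/def2-TZVP.

The reaction energy comes next. At the geometry's own level I find a -2.5 kcal/mol reaction energy in electronic energy between the minima at the two ends of the path at B3LYP-D3(BJ)/def2-SVP in the gas phase.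

Now I turn to the second level in the row. For the barrier, at B3LYP-D3(BJ)/def2-SVP, in electronic energy, the D3(BJ) dispersion term moves the barrier, counted from the minimum at the reactant end of the path, by 0.7 kcal/mol, which counts as about the same. For the two ends of the path, the single points yield a -4.2 kcal/mol reaction energy in electronic energy between the minima at the two ends of the path at B3LYP/def2-SVP//B3LYP-D3(BJ)/def2-SVP in the gas phase.

Then the third level, again as single points. The two ends are separated by a -1.2 kcal/mol reaction energy in electronic energy between the minima at the two ends of the path at M06-2X/def2-TZVP//B3LYP-D3(BJ)/def2-SVP in the gas phase. As for the saddle point, in electronic energy in the gas phase, the change from B3LYP-D3(BJ)/def2-SVP to M06-2X/def2-TZVP//B3LYP-D3(BJ)/def2-SVP raises the barrier, counted from the minimum at the reactant end of the path, by 3.7 kcal/mol.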